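Look at the two molecules with me, class, and read what the drawings give you. The azide `CC(C)(C)[N:8]=[N+:1]=[N-:3]` carries a tert-butyl group on N8, and behind N8 come the central N1 with its formal positive charge and the terminal N3 with its formal negative charge. The alkyne `FC(F)(F)[C:4]#[CH:2]` has a trifluoromethyl group on C4 and a single hydrogen on C2. What has to happen to reach `CC(C)(C)[n:8]1[n:1][n:3][cH:2][c:4]1C(F)(F)F`? N8-C4 forms and N3-C2 forms, and a five-membered ring of three nitrogens and two carbons is the result. Notice which ends have met. The nitrogen with the tert-butyl group is joined to the carbon with the trifluoromethyl group, so in the product these two groups sit on neighbouring ring atoms. The triple bond C4-C2 of the alkyne is drawn in the product as a ring bond.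

Now to the calculation. You need a convention before any energy is named: energies are given in electronic energy at B3LYP-D3(BJ)/def2-SVP in the gas phase, unless something else is named, and a barrier is counted from the separated molecules. This is also the level at which the saddle point and the minima on both sides were optimised; every other level is a single point on those same geometries. So here are your questions. How high is the climb to this saddle point at the geometry's own level? What does each of the other two levels make of it?

Take the geometry's own level as the start, where the climb comes out as a barrier of 9.7 kcal/mol in electronic energy above the separated molecules at B3LYP-D3(BJ)/def2-SVP in the gas phase. Keep the basis set and change the functional, and you find a barrier of 9.6 kcal/mol in electronic energy above the separated molecules at PBE0-D3(BJ)/def2-SVP//B3LYP-D3(BJ)/def2-SVP in the gas phase. The third level in our set yields a barrier of 18.9 kcal/mol in electronic energy above the separated molecules at ωB97X-D/def2-TZVP//B3LYP-D3(BJ)/def2-SVP in the gas phase.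

And the energy of the whole step? At the geometry's own level you have a reaction energy in electronic energy between the separate, relaxed molecules of the two sides at B3LYP-D3(BJ)/def2-SVP in the gas phase that comes to -76.4 kcal/mol. Next comes a reaction energy in electronic energy between the separate, relaxed molecules of the two sides at PBE0-D3(BJ)/def2-SVP//B3LYP-D3(BJ)/def2-SVP in the gas phase that comes to -85.5 kcal/mol. The third entry is a reaction energy in electronic energy between the separate, relaxed molecules of the two sides at ωB97X-D/def2-TZVP//B3LYP-D3(BJ)/def2-SVP in the gas phase that comes to -73.5 kcal/mol.

Now set each barrier against that of the geometry's own level, in the same order. For the second level, going from B3LYP-D3(BJ)/def2-SVP to PBE0-D3(BJ)/def2-SVP//B3LYP-D3(BJ)/def2-SVP, in electronic energy in the gas phase, moves the barrier, counted from the separated molecules, by 0.1 kcal/mol, which counts as about the same. For the third, going from B3LYP-D3(BJ)/def2-SVP to ωB97X-D/def2-TZVP//B3LYP-D3(BJ)/def2-SVP, in electronic energy in the gas phase, raises the barrier, counted from the separated molecules, by 9.1 kcal/mol.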